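`C[N:2](C)[C:5]CC(F)(F)F.CC[SiH3:1]`

Look at the board, class, and start at C5: it carries N2 with its two methyl groups, and a methylene group that leads on to a trifluoromethyl group. Now go to Si1: it carries an ethyl group and three hydrogens, one of them H1. Here is the whole reaction as drawn: `C[N:2](C)[C:5]CC(F)(F)F.CC[SiH3:1]>>CC[SiH2:1][C@@H:5](CC(F)(F)F)[N:2](C)C`.

The step drawn here, read from left to right, is an insertion of a singlet carbene into the Si-H bond of a hydrosilane.

What has to change? The new bonds are C5-Si1 and C5-H1, and Si1-H1 breaks. You can read all of that from the drawing. What you cannot read from it is the height of the pass. So ask yourselves two things. How high is the barrier? And when one saddle point can carry several numbers, which of them are we talking about?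

We need a convention before we quote any energy. The setting, unless another is named: electronic energy, ωB97M-V/def2-TZVP//B3LYP-D3(BJ)/def2-SVP, the gas phase, with a barrier measured from the separated molecules. On that convention the step has a barrier that comes to 2.2 kcal/mol in electronic energy above the separated molecules at ωB97M-V/def2-TZVP//B3LYP-D3(BJ)/def2-SVP in the gas phase.

Now walk along the kinds of energy, one at a time. Next comes a barrier that comes to 2.9 kcal/mol in electronic energy with zero-point energy above the separated molecules at ωB97M-V/def2-TZVP//B3LYP-D3(BJ)/def2-SVP in the gas phase. After that stands a barrier that comes to 2.5 kcal/mol in enthalpy above the separated molecules at ωB97M-V/def2-TZVP//B3LYP-D3(BJ)/def2-SVP in the gas phase. And the free energy? The calculation arrives at a barrier that comes to 14.7 kcal/mol in free energy (harmonic, 1 atm) above the separated molecules at ωB97M-V/def2-TZVP//B3LYP-D3(BJ)/def2-SVP in the gas phase. What about the treatment of the low modes? The step then shows a barrier that comes to 15.9 kcal/mol in free energy (low modes after Grimme, 1 atm) above the separated molecules at ωB97M-V/def2-TZVP//B3LYP-D3(BJ)/def2-SVP in the gas phase.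

One term still needs a definition. The standard state is the fixed concentration of dissolved species to which a free energy is referred. On that footing you get a barrier that comes to 12.8 kcal/mol in free energy (harmonic, 1 M) above the separated molecules at ωB97M-V/def2-TZVP//B3LYP-D3(BJ)/def2-SVP in the gas phase. Its companion is a barrier that comes to 14.0 kcal/mol in free energy (low modes after Grimme, 1 M) above the separated molecules at ωB97M-V/def2-TZVP//B3LYP-D3(BJ)/def2-SVP in the gas phase.

From where are you counting, though? Up to now the zero has been the two molecules apart, yet the two partners also form a complex. Take that complex as your zero, and the calculation has a barrier that comes to 6.2 kcal/mol in electronic energy above the complex of the two partners at ωB97M-V/def2-TZVP//B3LYP-D3(BJ)/def2-SVP in the gas phase. Stay on that zero and turn to free energy, and you find a barrier that comes to 7.2 kcal/mol in free energy (low modes after Grimme, 1 M) above the complex of the two partners at ωB97M-V/def2-TZVP//B3LYP-D3(BJ)/def2-SVP in the gas phase.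

Where does the step lead? The step shows a -49.3 kcal/mol reaction energy in electronic energy between the minima at the two ends of the path at ωB97M-V/def2-TZVP//B3LYP-D3(BJ)/def2-SVP in the gas phase. The path shows a -49.4 kcal/mol reaction energy in electronic energy between the minima at the two ends of the path at B3LYP-D3(BJ)/def2-SVP in the gas phase.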